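The ring of six reacting atoms at the saddle point of `CC[C:3](O)([OH:6])[CH2:8]C.[O:5]=[NH:1]>>CC[C:3](O)=[O:6].C[CH2:8][NH:1][OH:5]` runs through N1, C8, C3, O6, H6, O5 and back to N1. In `CC[C:3](O)([OH:6])[CH2:8]C`, C3 carries two hydroxyl groups and two ethyl groups, and C8 is the methylene carbon of one of those ethyl groups. O6 is the oxygen of one hydroxyl group and holds H6. In `[NH:1]=[O:5]`, a double bond joins N1 and O5, and N1 bears one hydrogen. On the product side the ethyl group stands on N1, the former H6 stands on O5, and C3 is the carbon of the acid group of `CC[C:3](=[O:6])O`. Reading the two sides against each other, N1-C8 forms and O5-H6 forms. C8-C3 breaks and H6-O6 breaks. C3-O6 rises to a double bond and N1-O5 drops to a single bond. Each of these six bonds is an edge of the ring.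

The saddle point and the minima on both sides were optimised at B3LYP-D3(BJ)/def2-SVP in the gas phase, and every other level here is a single point on those geometries. How high is the barrier at each level? What does the dispersion term contribute? How far from the geometry's own level do M06-2X/def2-TZVP and ωB97M-V/def2-TZVP place the barrier? And what is the energy of the product side relative to the reactant side?

Barriers are counted from the separated molecules; unless something else is named they are given in electronic energy, in the gas phase, at B3LYP-D3(BJ)/def2-SVP. The level B3LYP/def2-SVP is the geometry's own level stripped of its dispersion term, and at B3LYP-D3(BJ)/def2-SVP, in electronic energy, the D3(BJ) dispersion term lowers the barrier, counted from the separated molecules, by 5.0 kcal/mol. A new functional and a new basis set both enter at the next level: in electronic energy in the gas phase, the change from B3LYP-D3(BJ)/def2-SVP to M06-2X/def2-TZVP//B3LYP-D3(BJ)/def2-SVP raises the barrier, counted from the separated molecules, by 13.2 kcal/mol. The remaining level keeps that basis set and carries another functional: in electronic energy in the gas phase, the change from B3LYP-D3(BJ)/def2-SVP to ωB97M-V/def2-TZVP//B3LYP-D3(BJ)/def2-SVP raises the barrier, counted from the separated molecules, by 14.7 kcal/mol. The barriers themselves come in the same sequence, headed by the geometry's own level: the barrier in electronic energy above the separated molecules in the gas phase, always with the saddle point and the minima on both sides as optimised at B3LYP-D3(BJ)/def2-SVP, comes to 49.7 kcal/mol at B3LYP-D3(BJ)/def2-SVP, 54.8 kcal/mol at B3LYP/def2-SVP, 62.9 kcal/mol at M06-2X/def2-TZVP and 64.4 kcal/mol at ωB97M-V/def2-TZVP.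

Now the reaction energies of the step, in the same sequence of levels. The geometry's own level comes with a reaction energy of -33.9 kcal/mol in electronic energy between the separate, relaxed molecules of the two sides at B3LYP-D3(BJ)/def2-SVP in the gas phase. Next stands a reaction energy of -37.1 kcal/mol in electronic energy between the separate, relaxed molecules of the two sides at B3LYP/def2-SVP//B3LYP-D3(BJ)/def2-SVP in the gas phase. The third value is a reaction energy of -32.6 kcal/mol in electronic energy between the separate, relaxed molecules of the two sides at M06-2X/def2-TZVP//B3LYP-D3(BJ)/def2-SVP in the gas phase, and the fourth is a reaction energy of -31.8 kcal/mol in electronic energy between the separate, relaxed molecules of the two sides at ωB97M-V/def2-TZVP//B3LYP-D3(BJ)/def2-SVP in the gas phase.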